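What does this nitrile sulfide do with this alkene, and how should I read its barrier?

Start with what the drawing places on and next to the reacting atoms: `CCC[C:1]#[N+:5][S-:7].C[C:4](C)=[CH2:8]>>CCC[C:1]1=[N:5][S:7][CH2:8][C:4]1(C)C`.

As drawn, from left to right, this step is a 1,3-dipolar cycloaddition of a nitrile sulfide to an alkene.

The nitrile sulfide, `CCC[C:1]#[N+:5][S-:7]`, has a straight propyl group on C1, and that chain is the one substituent on this carbon beyond its triple bond to N5. N5 bears a formal plus charge and holds S7, a terminal sulfur with a formal minus charge and no further group. This three-atom unit therefore has a carbon at one end and a sulfur at the other.

The alkene, `[CH2:8]=[C:4](C)C`, has its double bond between C4 and C8. C4 carries two methyl groups and has no hydrogen, while C8 is a methylene end with two hydrogens and no carbon substituent.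

Now pair the ends. The drawing joins the carbon end of the nitrile sulfide to the carbon with the two methyl groups, and its sulfur end to the methylene end. C1-C4 is a new bond and S7-C8 is a new bond, so two bonds form in the same step, and the drawing shows no bond breaking. C4-C8 drops to a single bond. C1-N5, drawn triple in the reactant, is drawn double in the product. The link between nitrogen and sulfur is drawn single on both sides, and the formal charges on N5 and S7 are gone.

The product, `CCCC1=NSCC1(C)C`, holds a new five-membered ring of one nitrogen, one sulfur and three carbons. The ring carbon with the propyl group now bears a double bond to nitrogen, and its neighbour with the two methyl groups now has four carbon neighbours.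

B3LYP-D3(BJ)/def2-SVP, gas phase, for energies, geometries and harmonic frequencies alike; in this class two molecules meet at the saddle point, and both barriers count from the separated molecules. Added here is the change in zero-point energy, the energy that a molecule's vibrations keep even at absolute zero. 8.7 kcal/mol in electronic energy, 9.7 kcal/mol with zero-point energy: a correction of +1.0 kcal/mol. Four in five of 491 counted reactions of the class show a correction from +0.7 kcal/mol to +1.3 kcal/mol, median +1.0 kcal/mol. A margin of 0.3 kcal/mol around the electronic barrier plus 1.0 kcal/mol took in at least four in five of these reactions: keep it for a further reaction. 8.7 kcal/mol plus 1.0 kcal/mol makes 9.7 kcal/mol; computed: 9.7 kcal/mol; the gap, 0.0 kcal/mol, lies inside the margin.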